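Note to self, start from the groups at the reacting atoms in `[H]/N=[CH:6]\[C:5](N)=[C:3](\C)[NH:1]C>>[H]/N=[CH:6]\[NH:1]C.C[C:3]#[C:5]N`: C3 carries a methyl group and the nitrogen N1, and N1 in turn carries a methyl group and one hydrogen, while C5 carries an amino group and C6, and C6 is the carbon of an imine, with one hydrogen of its own and one on the imine nitrogen. What changes in this step is this: a carbon-nitrogen bond forms, a carbon-carbon bond breaks, a carbon-nitrogen bond breaks and a carbon-carbon double bond becomes a triple bond; the class of this step holds steps that start from one molecule, taken from a public data set and computed anew, that share one pattern of such changes with it. The sorting looks at the changing bonds and at which of them share an atom, at nothing beyond in the molecule; the members hold up to 10 non-hydrogen atoms. The reactant `[H]/N=[CH:6]\[C:5](N)=[C:3](\C)[NH:1]C` is a single open-chain molecule with no ring as drawn. Its double bond between C3 and C5 carries four substituents, with a nitrogen on each of its two carbons. N1 and C6 are linked only through C3 and C5. In this step the new bond N1-C6 forms, C5-C6 breaks and N1-C3 breaks, and C5-C3 rises to a triple bond. At the saddle point the reacting atoms N1, C3, C5 and C6 form a ring of four atoms. One molecule gives two products. In `[H]/N=[CH:6]\[NH:1]C`, C6 bears N1 where it bore C5, and N1 bears C6 where it bore C3. In `C[C:3]#[C:5]N`, C3 and C5 are joined by the triple bond, with C3 bearing the methyl group as its one substituent and C5 the amino group. B3LYP-D3(BJ)/def2-SVP for energies, geometries and harmonic frequencies alike, an ideal gas at 298.15 K and 1 atm; in this class one molecule passes through the saddle point, and barriers count from the minimum at the reactant end of the path. Three terms lead from the electronic barrier to the free energy of activation: zero-point energy, thermal enthalpy, and minus the temperature times the entropy, each as a change. In electronic energy the barrier is 81.6 kcal/mol, in free energy 80.2 kcal/mol: this step's correction comes to -1.4 kcal/mol. 50 steps counted for the class: a median correction of -2.6 kcal/mol, four in five between -4.0 kcal/mol and -1.3 kcal/mol; this step's correction lies inside that range. Taking 2.6 kcal/mol off the electronic barrier of each of these steps gave the one in free energy to within 1.4 kcal/mol in at least four cases in five: the margin to keep. Tried on this step: 81.6 kcal/mol with 2.6 kcal/mol taken off comes to 79.0 kcal/mol; the calculation gives 80.2 kcal/mol: 1.2 kcal/mol off, inside the margin.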